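Student: When somebody quotes "the barrier" for this cycloaddition, which number is meant?

Tutor: Start with the drawn structures. In `c1coc([C:1]([CH:9]=[CH2:8])=[O:5])c1` the carbonyl carbon C1 carries a furyl ring on one side and the vinyl group, C9 and C8, on the other, with O5 as the carbonyl oxygen. In `C1C[CH:3]=[CH:2]1` the double bond C2-C3 belongs to a four-membered ring. To reach `c1coc([C:1]2=[CH:9][CH2:8][C@H:2]3CC[C@H:3]3[O:5]2)c1`, C8-C2 forms and O5-C3 forms. C9-C1 rises to a double bond, while C8-C9, C1-O5 and C2-C3 each drop to a single bond. At the transition state the reacting atoms form a ring of six atoms, and the approach is endo.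

The forecaster reasoned that a vinyl ketone without further help should add slowly to a plain alkene. It thought that the furyl group would weaken the electronic pairing of the two partners, and it expected a barrier that would call for heating. For the reaction energy, the forecaster argued that trading two pi bonds for two sigma bonds should release energy. It reasoned that opening the double bond of the small ring would add to this, while the conjugated ketone would become a less stabilised enol ether.

A convention comes before any energy: barriers are counted from the separated molecules; unless something else is named they are given in electronic energy, in the gas phase, at ωB97M-V/def2-TZVP//B3LYP-D3(BJ)/def2-SVP. For the climb to the saddle point the calculation gives a barrier of 19.0 kcal/mol in electronic energy above the separated molecules at ωB97M-V/def2-TZVP//B3LYP-D3(BJ)/def2-SVP in the gas phase. On that quantity, the blind forecast of 24.0 kcal/mol for the barrier in electronic energy above the separated molecules at ωB97M-V/def2-TZVP//B3LYP-D3(BJ)/def2-SVP in the gas phase was 5.0 kcal/mol too high. The product side comes out as a reaction energy of -34.7 kcal/mol in electronic energy between the separate, relaxed molecules of the two sides at ωB97M-V/def2-TZVP//B3LYP-D3(BJ)/def2-SVP in the gas phase. The blind forecast of -28.0 kcal/mol for the reaction energy in electronic energy between the separate, relaxed molecules of the two sides at ωB97M-V/def2-TZVP//B3LYP-D3(BJ)/def2-SVP in the gas phase was 6.7 kcal/mol too high.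

Now change the kind of energy. Zero-point energy is the vibrational energy that a molecule keeps even in its lowest vibrational state. With it included one finds a barrier of 20.5 kcal/mol in electronic energy with zero-point energy above the separated molecules at ωB97M-V/def2-TZVP//B3LYP-D3(BJ)/def2-SVP in the gas phase. The next kind is a barrier of 19.6 kcal/mol in enthalpy above the separated molecules at ωB97M-V/def2-TZVP//B3LYP-D3(BJ)/def2-SVP in the gas phase. Then comes a barrier of 33.1 kcal/mol in free energy (harmonic, 1 atm) above the separated molecules at ωB97M-V/def2-TZVP//B3LYP-D3(BJ)/def2-SVP in the gas phase. Treating the low modes differently yields a barrier of 33.6 kcal/mol in free energy (low modes after Grimme, 1 atm) above the separated molecules at ωB97M-V/def2-TZVP//B3LYP-D3(BJ)/def2-SVP in the gas phase. Changing the standard state as well leaves a barrier of 31.7 kcal/mol in free energy (low modes after Grimme, 1 M) above the separated molecules at ωB97M-V/def2-TZVP//B3LYP-D3(BJ)/def2-SVP in the gas phase.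

Last, the method can be varied: keeping the structures of the saddle point and of the minima on both sides as B3LYP-D3(BJ)/def2-SVP gave them, the barrier in electronic energy above the separated molecules in the gas phase is 13.4 kcal/mol at B3LYP-D3(BJ)/def2-SVP, 16.8 kcal/mol at B3LYP-D3(BJ)/def2-TZVP, 18.6 kcal/mol at M06-2X/def2-TZVP, 20.0 kcal/mol at ωB97X-D/def2-TZVP and 19.0 kcal/mol at ωB97M-V/def2-TZVP.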